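Which bonds have to be made and broken in `C/[N+:5]([CH2-:9])=[CH:2]/C#N.CO[CH:8]=[CH2:6]>>CO[C@H:8]1[CH2:9][N:5](C)[C@H:2](C#N)[CH2:6]1`, and what barrier does this step have? As drawn, from left to right, this step is a 1,3-dipolar cycloaddition of an azomethine ylide to an alkene. Two bonds have to be made: C2-C6 forms and C9-C8 forms, each joining the ylide to the alkene. None has to be broken. C6-C8, the double bond of the alkene, drops to a single bond. The ylide `[CH2-:9]/[N+:5](C)=[CH:2]\C#N` is built on a chain of three atoms, C9, N5 and C2. N5 stands in the middle of that chain with a formal positive charge and bears a methyl group. It is joined to C2 by a double bond and to C9 by a single bond, and C9-N5 is drawn single in the product as well. C9 is a methylene end with a formal negative charge. C2 is the other end of the chain and bears one hydrogen and the cyano group, which takes no part in the bond changes as drawn. The alkene `[CH2:6]=[CH:8]OC` is methyl vinyl ether, with C8 and C6 as its two alkene carbons. C8 bears one hydrogen and the methoxy group, and C6 is an unsubstituted methylene end. Each end of the ylide meets one end of the alkene: the cyano-bearing C2 takes the methylene carbon C6, and the methylene carbon C9 takes the methoxy-bearing C8. The transition state of this step has the endo shape. The product `CO[C@@H:8]1[CH2:6][C@@H:2](C#N)[N:5](C)[CH2:9]1` is a pyrrolidine, a saturated ring of five atoms. N5 is now a neutral amine nitrogen with three single bonds, one of them to its methyl group. C2 and C8 are stereocentres as drawn, with C6 as the methylene between them. Gas phase, electronic energies, barriers from the separated molecules; the geometries come from B3LYP-D3(BJ)/def2-SVP. At B3LYP-D3(BJ)/def2-SVP this step's barrier is 3.8 kcal/mol, at ωB97M-V/def2-TZVP 7.2 kcal/mol: a move by +3.4 kcal/mol. For that change the class's median is +3.5 kcal/mol over 61 steps computed alike; eight of ten lie between +2.9 kcal/mol and +4.7 kcal/mol; this step lies inside that span. For a next step of this class computed alike: add the class's median to the barrier at B3LYP-D3(BJ)/def2-SVP and allow for 1.2 kcal/mol: in eight of ten or more of these steps the sum lay that near the barrier at ωB97M-V/def2-TZVP. For this step the sum is 7.3 kcal/mol and the barrier at ωB97M-V/def2-TZVP 7.2 kcal/mol: 0.1 kcal/mol apart, within the allowance; taken as it is, the barrier at B3LYP-D3(BJ)/def2-SVP misses that at ωB97M-V/def2-TZVP by 3.4 kcal/mol; this step is itself among the 61 steps counted.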